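Let us start with what the drawing shows. The furan `CO[c:7]1[cH:4][cH:9][cH:5]o1` carries a methoxy group on C7, one of the two ring carbons next to the ring oxygen; the other carbon next to that oxygen, C5, bears only a hydrogen, as do C4 and C9 between them. The alkene `[CH2:6]=[CH:3][N+](=O)[O-]` has its nitro group on C3, and C6 is a plain methylene end. With labels the whole step is `CO[c:7]1o[cH:5][cH:9][cH:4]1.O=[N+]([O-])[CH:3]=[CH2:6]>>CO[C@:7]12O[C@H:5]([CH:9]=[CH:4]1)[C@H:3]([N+](=O)[O-])[CH2:6]2`.

Reading the product against the reactants, two bonds form: C7-C6 is a new bond, joining the methoxy-bearing carbon to the methylene end, and C5-C3 is a new bond, joining the unsubstituted furan carbon to the nitro-bearing carbon. Inside the furan, C7-C4 drops to a single bond, C9-C5 drops to a single bond, and C4-C9 rises to a double bond. In the alkene, C6-C3 drops to a single bond. The ring oxygen ends up as a bridge between C7 and C5. At the saddle point the reacting atoms form a ring of six atoms, and the approach is endo.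

Now we need an energy, and with it a convention: the level is B3LYP-D3(BJ)/def2-SVP in the gas phase and the energies are given in electronic energy, unless something else is named; a barrier is counted from the separated molecules. The saddle point and the minima on both sides were optimised at that level, and every other level is a single point on those structures.

How high is the barrier at the geometry's own level? What do the other levels give for the same saddle point? And what do they give for the reaction energy?

We take the barriers first, level by level: keeping the structures of the saddle point and of the minima on both sides as B3LYP-D3(BJ)/def2-SVP gave them, the barrier in electronic energy above the separated molecules in the gas phase is 10.3 kcal/mol at B3LYP-D3(BJ)/def2-SVP, 9.3 kcal/mol at B3LYP-D3(BJ)/6-31G(d), 14.6 kcal/mol at M06-2X/def2-TZVP and 10.3 kcal/mol at PBE0-D3(BJ)/def2-TZVP.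

Next the reaction energies, beginning with the geometry's own level, where we find a reaction energy in electronic energy between the separate, relaxed molecules of the two sides at B3LYP-D3(BJ)/def2-SVP in the gas phase that comes to -16.5 kcal/mol. With the other basis set the calculation gives a reaction energy in electronic energy between the separate, relaxed molecules of the two sides at B3LYP-D3(BJ)/6-31G(d)//B3LYP-D3(BJ)/def2-SVP in the gas phase that comes to -18.6 kcal/mol. Then comes a reaction energy in electronic energy between the separate, relaxed molecules of the two sides at M06-2X/def2-TZVP//B3LYP-D3(BJ)/def2-SVP in the gas phase that comes to -17.0 kcal/mol. The remaining level yields a reaction energy in electronic energy between the separate, relaxed molecules of the two sides at PBE0-D3(BJ)/def2-TZVP//B3LYP-D3(BJ)/def2-SVP in the gas phase that comes to -21.1 kcal/mol.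

Finally the shifts of the barrier against the geometry's own level, in the same order. Going from B3LYP-D3(BJ)/def2-SVP to M06-2X/def2-TZVP//B3LYP-D3(BJ)/def2-SVP, in electronic energy in the gas phase, raises the barrier, counted from the separated molecules, by 4.2 kcal/mol. Going from B3LYP-D3(BJ)/def2-SVP to PBE0-D3(BJ)/def2-TZVP//B3LYP-D3(BJ)/def2-SVP, in electronic energy in the gas phase, moves the barrier, counted from the separated molecules, by 0.0 kcal/mol, which counts as about the same.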